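The bromo member: `CO[c:9]1[cH:2][cH:1]oc(=O)[cH:4]1.C[C:8]#[C:5]Br>>CO[C:9]1=[CH:2][C@@H:1]2OC(=O)[C@H:4]1[C:5](Br)=[C:8]2C`. The trifluoromethyl member: `CO[c:9]1[cH:2][cH:1]oc(=O)[cH:4]1.C[C:8]#[C:5]C(F)(F)F>>CO[C:9]1=[CH:2][C@H:1]2OC(=O)[C@@H:4]1[C:5](C(F)(F)F)=[C:8]2C`. The pair shown is made of two reactions of a single class: from left to right as drawn, a Diels-Alder reaction of a 2-pyrone with an alkyne each time.

In the bromo member and the trifluoromethyl member alike, the left-hand side holds the same ring molecule, `CO[c:9]1[cH:2][cH:1]oc(=O)[cH:4]1`: a six-membered lactone ring with a methoxy group on C9 and the ring oxygen bonded to C1. Its partner in each member is an alkyne, with a methyl group on C8 and the triple bond C5-C8. The right-hand side of each member is a single bridged bicyclic molecule. Two bonds form, C4-C5 and C1-C8, and they close a new carbocycle of six atoms: C1, C2, C9, C4, C5 and C8. The ring oxygen and the carbonyl carbon now stand as a bridge between C1 and C4. No bond between two atoms is gone entirely. C9-C2 rises to a double bond, C4-C9 drops to a single bond and C2-C1 drops to a single bond; C5-C8, triple on the left-hand side, is a double bond on the right-hand side. The one group that is changed stands on C5: a bromine atom in the bromo member, a trifluoromethyl group in the trifluoromethyl member. On both sides it is bonded directly to C5, an atom of the new bond C4-C5, and it is next to C8, an atom of the new bond C1-C8.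

The level B3LYP-D3(BJ)/def2-SVP and electronic energy are common to the four reaction energies; a reaction energy is, for both members, the difference between the separate, relaxed molecules of the two sides, left-hand side subtracted from right-hand side; in the solvent model no structure is relaxed again: reactants and products stand as optimised in the gas phase; which member has the lower, that is the more negative, reaction energy is said only for differences above 1.0 kcal/mol. The reaction energies in the gas phase are -39.3 kcal/mol (the bromo member) and -37.6 kcal/mol (the trifluoromethyl member): the bromo member is lower in reaction energy by 1.7 kcal/mol. In a conductor-like polarizable continuum model of acetonitrile the bromo member shows a reaction energy of -37.4 kcal/mol, the trifluoromethyl member one of -35.7 kcal/mol, so that the bromo member lies 1.7 kcal/mol lower. Subtracting the bromo member's reaction energy from the trifluoromethyl member's gives the energy of a formal exchange: the trifluoromethyl member's reaction forwards, the bromo member's backwards. On going from the gas phase to the conductor-like model of acetonitrile the reaction energy of the bromo member shifts by +1.9 kcal/mol, the one of the trifluoromethyl member by +1.9 kcal/mol; the difference is +1.7 kcal/mol both times: unchanged to the tenth. From 315 reactions of this class 533 pairs were formed and counted: this change of medium shifts a reaction energy by 2.0 kcal/mol and the difference within a pair by 0.5 kcal/mol, median sizes; in eight pairs out of ten the difference changes by at most 0.9 kcal/mol; 414 pairs can be ranked in the gas phase, and in the conductor-like model of acetonitrile the ranking is unchanged in 383, reversed in none and lost, as too close, in 31; this pair is part of that count. If the pair is a new one of this class, take the difference in the conductor-like model of acetonitrile to be its value in the gas phase: within 0.9 kcal/mol of that value eight times out of ten; in 383 of the 414 ranked pairs the lower member stays the same; the 0.5 kcal/mol of a difference compares with 2.0 kcal/mol for a reaction energy on its own: at least double; agreement between the two settings is counted; the accuracy of the continuum model is a separate matter. In this pair the difference is the same to the tenth at both settings, within the rule's 0.9 kcal/mol; in the gas phase as in the conductor-like model of acetonitrile, the lower reaction energy belongs to the bromo member.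

How often such an estimate holds was counted on some computed cases of the class; for further cases it may hold less often.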